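`Cl[C:6]#[C:7][CH2:1][O:2][CH:4]=[CH2:8]`

Ring first. At the saddle point of this step the reacting atoms form a ring of six atoms, which runs C6, C7, C1, O2, C4, C8 and back to C6. The step as drawn: `Cl[C:6]#[C:7][CH2:1][O:2][CH:4]=[CH2:8]>>Cl[C:6]([CH2:8][CH:4]=[O:2])=[C:7]=[CH2:1]`.

Reading across the arrow, C8-C6 forms and O2-C1 breaks. C4-O2 rises to a double bond, C8-C4 drops to a single bond, and C1-C7 rises to a double bond. C7-C6 is triple on the left and double on the right. The chlorine stays on C6, and on the right C6, C7 and C1 make up the allene, while C4 and O2 end as an aldehyde group. As drawn, from left to right, this step is a propargyl Claisen-type [3,3]-sigmatropic rearrangement to an allene.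

The saddle point and the minima on both sides were optimised at B3LYP-D3(BJ)/def2-SVP in the gas phase, and every other level in these notes is a single point on those geometries. Open questions for later me: how high is the barrier on these structures, how far does the number shift from level to level, and in which direction at each one? And what becomes of the reaction energy?

Unless something else is named, an energy here is an electronic energy at B3LYP-D3(BJ)/def2-SVP in the gas phase and a barrier is counted from the reactant at its lowest located minimum.

Shifts go down before barriers, one level at a time. The dispersion term comes up as the opening case. At B3LYP-D3(BJ)/def2-SVP, in electronic energy, the D3(BJ) dispersion term lowers the barrier, counted from the reactant at its lowest located minimum, by 2.1 kcal/mol. With only the basis set changed, going from B3LYP-D3(BJ)/def2-SVP to B3LYP-D3(BJ)/6-31G(d)//B3LYP-D3(BJ)/def2-SVP, in electronic energy in the gas phase, lowers the barrier, counted from the reactant at its lowest located minimum, by 2.7 kcal/mol. Functional and basis set both differ at the next level. Going from B3LYP-D3(BJ)/def2-SVP to M06-2X/6-31G(d)//B3LYP-D3(BJ)/def2-SVP, in electronic energy in the gas phase, raises the barrier, counted from the reactant at its lowest located minimum, by 3.5 kcal/mol. Back on the basis set of the geometry's own level, with another functional, going from B3LYP-D3(BJ)/def2-SVP to PBE0-D3(BJ)/def2-SVP//B3LYP-D3(BJ)/def2-SVP, in electronic energy in the gas phase, moves the barrier, counted from the reactant at its lowest located minimum, by 0.3 kcal/mol: the two values count as about the same.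

Now the heights themselves, in the same order of levels. Level after level on the same structures (the saddle point and the minima on both sides, from B3LYP-D3(BJ)/def2-SVP), the barrier in electronic energy above the reactant at its lowest located minimum in the gas phase reads 27.2 kcal/mol at B3LYP-D3(BJ)/def2-SVP, 29.3 kcal/mol at B3LYP/def2-SVP, 24.5 kcal/mol at B3LYP-D3(BJ)/6-31G(d), 30.7 kcal/mol at M06-2X/6-31G(d) and 26.9 kcal/mol at PBE0-D3(BJ)/def2-SVP.

Last question: the product against the reactant, on the same structures and in the same order. The calculation gives the step a -27.7 kcal/mol reaction energy between the reactant and the product, each at its lowest located minimum, in electronic energy at B3LYP-D3(BJ)/def2-SVP in the gas phase. Next on the list stands a -26.8 kcal/mol reaction energy between the reactant and the product, each at its lowest located minimum, in electronic energy at B3LYP/def2-SVP//B3LYP-D3(BJ)/def2-SVP in the gas phase. The third entry is a -30.1 kcal/mol reaction energy between the reactant and the product, each at its lowest located minimum, in electronic energy at B3LYP-D3(BJ)/6-31G(d)//B3LYP-D3(BJ)/def2-SVP in the gas phase. Then comes a -25.2 kcal/mol reaction energy between the reactant and the product, each at its lowest located minimum, in electronic energy at M06-2X/6-31G(d)//B3LYP-D3(BJ)/def2-SVP in the gas phase. The list closes with a -27.9 kcal/mol reaction energy between the reactant and the product, each at its lowest located minimum, in electronic energy at PBE0-D3(BJ)/def2-SVP//B3LYP-D3(BJ)/def2-SVP in the gas phase.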